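Start with what sits on the reacting atoms. In `CC(=O)[CH:3]=[N+:5]=[N-:1]` the diazo carbon C3 carries an acetyl group and one hydrogen, and the chain runs on through N5 to the end nitrogen N1. In `C[C:4]([N+](=O)[O-])=[CH2:6]` the alkene carbon C4 carries both a methyl group and a nitro group, while C6 is a plain methylene end. The product `CC(=O)[C@@H:3]1[N:5]=[N:1][C@@:4](C)([N+](=O)[O-])[CH2:6]1` is a five-membered ring. C3-C6 forms and N1-C4 forms, and C4 ends up with four non-hydrogen neighbours.

The forecaster reasoned that the nitro group polarises the alkene and makes C6 the site that the diazo carbon would attack. It reasoned that this pairing should keep the climb below that of unactivated partners. It expected some added cost from building the quaternary centre at C4 and from the nitro group giving up its conjugation. For the reaction energy, the forecaster argued that trading two pi bonds for two sigma bonds should release plenty of energy, tempered by compression around C4.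

One convention comes ahead of the energies: what follows is electronic energy at ωB97M-V/def2-TZVP on geometries from B3LYP-D3(BJ)/def2-SVP in the gas phase wherever nothing else is named, with each barrier counted from the separated molecules. For this saddle point the calculation gives a barrier in electronic energy above the separated molecules at ωB97M-V/def2-TZVP//B3LYP-D3(BJ)/def2-SVP in the gas phase that comes to 15.0 kcal/mol. On the height of the climb, the blind forecast of 12.0 kcal/mol for the barrier in electronic energy above the separated molecules at ωB97M-V/def2-TZVP//B3LYP-D3(BJ)/def2-SVP in the gas phase was 3.0 kcal/mol too low. The ring closure itself shows a reaction energy in electronic energy between the separate, relaxed molecules of the two sides at ωB97M-V/def2-TZVP//B3LYP-D3(BJ)/def2-SVP in the gas phase that comes to -31.3 kcal/mol. The blind forecast of -34.0 kcal/mol for the reaction energy in electronic energy between the separate, relaxed molecules of the two sides at ωB97M-V/def2-TZVP//B3LYP-D3(BJ)/def2-SVP in the gas phase was 2.7 kcal/mol too low.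

That figure is one of several for the same saddle point. Next in kind of energy comes a barrier in electronic energy with zero-point energy above the separated molecules at ωB97M-V/def2-TZVP//B3LYP-D3(BJ)/def2-SVP in the gas phase that comes to 16.3 kcal/mol. After it stands a barrier in enthalpy above the separated molecules at ωB97M-V/def2-TZVP//B3LYP-D3(BJ)/def2-SVP in the gas phase that comes to 15.8 kcal/mol. The step that a chemist cares about leads to a barrier in free energy (harmonic, 1 atm) above the separated molecules at ωB97M-V/def2-TZVP//B3LYP-D3(BJ)/def2-SVP in the gas phase that comes to 29.4 kcal/mol. For that step, going from electronic energy to free energy (harmonic, 1 atm) at B3LYP-D3(BJ)/def2-SVP in the gas phase raises the barrier, counted from the separated molecules, by 14.4 kcal/mol.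

Soft vibrations can be handled in another way. In the treatment after Grimme each vibration's entropy is placed between that of a harmonic oscillator and that of a free rotor, closer to the rotor the softer the vibration, while zero-point energy and enthalpy stay harmonic. With it the result is a barrier in free energy (low modes after Grimme, 1 atm) above the separated molecules at ωB97M-V/def2-TZVP//B3LYP-D3(BJ)/def2-SVP in the gas phase that comes to 29.8 kcal/mol. Changing the standard state leaves a barrier in free energy (low modes after Grimme, 1 M) above the separated molecules at ωB97M-V/def2-TZVP//B3LYP-D3(BJ)/def2-SVP in the gas phase that comes to 27.9 kcal/mol.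

Now the same geometries with other methods: the barrier in electronic energy above the separated molecules in the gas phase, always with the saddle point and the minima on both sides as optimised at B3LYP-D3(BJ)/def2-SVP, comes to 11.1 kcal/mol at B3LYP-D3(BJ)/def2-SVP, 17.7 kcal/mol at B3LYP/6-31G(d), 13.3 kcal/mol at M06-2X/6-311+G(d,p), 12.3 kcal/mol at M06-2X/6-31G(d) and 15.0 kcal/mol at ωB97M-V/def2-TZVP. Against the geometry's own method, in electronic energy in the gas phase, the change from B3LYP-D3(BJ)/def2-SVP to B3LYP/6-31G(d)//B3LYP-D3(BJ)/def2-SVP raises the barrier, counted from the separated molecules, by 6.6 kcal/mol. Likewise, in electronic energy in the gas phase, the change from B3LYP-D3(BJ)/def2-SVP to M06-2X/6-311+G(d,p)//B3LYP-D3(BJ)/def2-SVP raises the barrier, counted from the separated molecules, by 2.2 kcal/mol.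

The surroundings come at the end. For the polar medium, going from the gas phase to the SMD (solvation model based on density) continuum model of acetonitrile at B3LYP-D3(BJ)/def2-SVP, in electronic energy, lowers the barrier, counted from the separated molecules, by 1.8 kcal/mol. With the other model of it, going from the gas phase to a conductor-like polarizable continuum model of acetonitrile at B3LYP-D3(BJ)/def2-SVP, in electronic energy, moves the barrier, counted from the separated molecules, by 0.5 kcal/mol, which counts as about the same. For the hydrocarbon medium, going from the gas phase to the SMD (solvation model based on density) continuum model of toluene at B3LYP-D3(BJ)/def2-SVP, in electronic energy, moves the barrier, counted from the separated molecules, by 0.7 kcal/mol, which counts as about the same.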